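`C/[N+:7]([O-:8])=[CH:1]/c1ccccc1F.CC(=O)[C:9]#[CH:4]`

Two bonds have to be made, C1-C4 and O8-C9, as the reaction on our board has it: `C/[N+:7]([O-:8])=[CH:1]/c1ccccc1F.CC(=O)[C:9]#[CH:4]>>CC(=O)[C:9]1=[CH:4][C@H:1](c2ccccc2F)[N:7](C)[O:8]1`. Nothing has to break outright: C1-N7 drops to a single bond, and C4-C9, triple on the left, drops to a double bond. N7-O8 is a single bond in both drawings.

Let us walk round the structures. In the first reactant, C1 is double-bonded to N7, with a formal plus on N7 and a formal minus on O8. N7 also carries a methyl group. C1 bears a hydrogen and a phenyl ring, and that ring has fluorine on the carbon next to the one bonded to C1. In the second reactant, the triple bond joins C4 and C9. C4 carries a hydrogen, and C9 carries the acetyl group. The product on the right has a five-membered ring. Its atoms run O8, N7, C1, C4, C9 and back to O8, with a double bond between C4 and C9. The step drawn here, read from left to right, is a 1,3-dipolar cycloaddition of a nitrone to an alkyne.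

Our conventions go up beside the drawing: the bond orders are of Wiberg's kind, in the IAO basis and the charges are IAO charges. The energies get their own note: the setting, unless another is named: electronic energy, B3LYP-D3(BJ)/def2-SVP, the gas phase, with a barrier measured from the complex of the two partners.

We walk from the reactant end and keep our eyes on two pairs of atoms, C1 with C4 and O8 with C9. 3% of the way along the stretch of the path in which the bonds change, the electronic energy at B3LYP-D3(BJ)/def2-SVP in the gas phase lies 7.7 kcal/mol above the complex of the two partners; C1-C4 measures 2.58 Å (bond order 0.07), O8-C9 measures 2.56 Å (0.05).

Where does the transition state lie? The transition state lies at 40% of the stretch of the path in which the bonds change. How high does it stand? The calculation gives a 17.2 kcal/mol barrier in electronic energy above the complex of the two partners at B3LYP-D3(BJ)/def2-SVP in the gas phase. Beside that figure goes a 19.4 kcal/mol barrier in electronic energy above the complex of the two partners at ωB97M-V/def2-TZVP//B3LYP-D3(BJ)/def2-SVP in the gas phase.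

How far have C1-C4 and O8-C9 come by then? The two forming bonds have made 34% of their change in bond order at the transition state, on average: by that measure (under 40% early, over 60% late) it is early; where it lies on the way, in per cent of the stretch, is another measure. Which of the two has come further? At the transition state, C1-C4 is further along than O8-C9. Do the two bonds change together or one after the other? Along the path O8-C9 lags behind C1-C4. Where does each of them reach the midpoint of its change? C1-C4 reaches half of its change at 44% of the stretch of the path in which the bonds change, and O8-C9 reaches half of its change at 63% of that stretch.

Now we return to the pairs C1 with C4 and O8 with C9. 49% of the way along the stretch of the path in which the bonds change, the electronic energy at B3LYP-D3(BJ)/def2-SVP in the gas phase lies 15.7 kcal/mol above the complex of the two partners; C1-C4 measures 1.90 Å (bond order 0.58), O8-C9 measures 2.14 Å (0.36). The point at 49% of that stretch is not the path's end: its energy stands 52.5 kcal/mol above the minimum at the product end of the path. The calculation gives a reaction energy that comes to -36.8 kcal/mol in electronic energy between the minima at the two ends of the path at B3LYP-D3(BJ)/def2-SVP in the gas phase.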